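`[CH2:9]=[N+:5]=[N-:3].CN(c1ccccc1)[C:8]#[N:1]>>CN(c1ccccc1)[C:8]1=[N:1][N:3]=[N:5][CH2:9]1`

`[CH2:9]=[N+:5]=[N-:3].CCN(C)[C:8]#[N:1]>>CCN(C)[C:8]1=[N:1][N:3]=[N:5][CH2:9]1`

The pair shown is made of two reactions of a single class: each time, from left to right as drawn, a 1,3-dipolar cycloaddition of a diazo compound to a cyano group.

The one change between the two structures is a single group on the amine nitrogen: the phenyl member carries a phenyl group there, the ethyl member an ethyl group. On the left-hand side of each reaction stand two separate molecules. One is the diazo compound, with its methylene carbon C9 joined to N5 and N5 joined to the end nitrogen N3. The other holds the cyano group, C8 triply bonded to N1, with C8 attached to the amine nitrogen, which also bears a methyl group. On the right-hand side of each stands one molecule with a ring of five atoms: C8, N1, N3, N5 and C9. For both members, C9-C8 forms between the methylene carbon and the cyano carbon, and N3-N1 forms between the end nitrogen and the cyano nitrogen. C9-N5 drops to a single bond, and C8-N1 is a double bond on the right-hand side. The formal charges on N5 and N3 are gone. On both sides the phenyl or ethyl group sits on the amine nitrogen, and that nitrogen is bonded to C8: the changed group stands next to an atom whose bonds change.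

Structures are not part of the comparison: reactants and products are the gas-phase ones in both media; reaction energies are ranked with their signs, the more negative being the lower, and not ranked at 1.0 kcal/mol or less apart; the reaction energies compared are electronic ones, from the single level B3LYP-D3(BJ)/def2-SVP; a reaction energy is, for both members, the difference between the separate, relaxed molecules of the two sides, left-hand side subtracted from right-hand side.

In the gas phase, -21.4 kcal/mol is computed as the reaction energy of the phenyl member, -24.5 kcal/mol as that of the ethyl member, so that the ethyl member lies 3.1 kcal/mol lower.

For the reaction energy in a conductor-like polarizable continuum model of toluene the calculation returns -22.6 kcal/mol for the phenyl member and -25.7 kcal/mol for the ethyl member: the ethyl member is lower in reaction energy by 3.1 kcal/mol.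

Subtracting the phenyl member's reaction energy from the ethyl member's gives the energy of a formal exchange: the ethyl member's reaction forwards, the phenyl member's backwards.

As the medium changes, the phenyl member's reaction energy shifts by -1.2 kcal/mol, the ethyl member's by -1.2 kcal/mol: the difference stays at -3.1 kcal/mol, the same to the tenth.

In this class, where 50 pairs of 40 reactions are counted, a pair's difference changes by a median of 0.5 kcal/mol, against 0.7 kcal/mol for a reaction energy alone, both as sizes; in eight pairs out of ten the change is 1.3 kcal/mol or less; 41 pairs can be ranked in the gas phase, and in the conductor-like model of toluene the ranking is unchanged in 32, reversed in none and lost, as too close, in 9; this pair was itself counted for the class.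

For a pair of the class that was not counted, the difference in the gas phase serves as the estimate in the conductor-like model of toluene, to within 1.3 kcal/mol eight times out of ten; the ranking is kept in 32 of 41 ranked pairs; one reaction energy alone shifts by 0.7 kcal/mol in the median, more than the 0.5 kcal/mol of a difference but short of double; the accuracy of the continuum model is not what these counts test.

In this pair the difference is the same to the tenth at both settings, within the rule's 1.3 kcal/mol; the ethyl member stays the lower member, in the gas phase and in the conductor-like model of toluene.

How often such an estimate holds was counted on some computed cases of the class; for further cases it may hold less often.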